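Across `O=[C:7]=[CH:9]Cl.Fc1cc(F)cc([CH:8]=[O:6])c1>>O=[C:7]1[C@@H:9](Cl)[C@@H:8](c2cc(F)cc(F)c2)[O:6]1`, two bonds have to be made, C9-C8 and C7-O6.

As drawn, from left to right, this step is a [2+2] cycloaddition of a ketene with a carbonyl compound to a beta-lactone.

On the left stands the ketene `O=[C:7]=[CH:9]Cl`. Its C7 is the central carbon of two adjacent double bonds, one to an unlabelled oxygen and one to C9, and C9 carries one chlorine and one hydrogen. Beside it stands `[O:6]=[CH:8]c1cc(F)cc(F)c1`, an aldehyde: C8 is doubly bonded to O6 and carries one hydrogen and a benzene ring, and that ring has a fluorine at each of the two positions meta to C8. On the right stands a single molecule, `O=[C:7]1[O:6][C@H:8](c2cc(F)cc(F)c2)[C@@H:9]1Cl`, which contains a four-membered ring. No atom leaves either molecule, and no bond is drawn as breaking. C9-C7 drops to a single bond, and C8-O6 drops to a single bond. The ring runs from C7 through C9 and C8 to O6 and back to C7. C7 is now a carbonyl carbon within the ring, bonded to two ring atoms and to its unlabelled oxygen. C9 and C8 each bear four different substituents, and both are drawn as stereocentres of defined configuration.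

Each reaction energy is taken between the separate, relaxed molecules of the two sides; electronic energies in the gas phase are used throughout; only the level of the energy changes: the geometries are those of B3LYP-D3(BJ)/def2-SVP.

From B3LYP/def2-SVP to B3LYP-D3(BJ)/def2-SVP this step's reaction energy goes from -27.1 kcal/mol to -33.3 kcal/mol: the reaction energy shifts by -6.2 kcal/mol.

Over 383 counted steps of this class, the shift has its median at -5.6 kcal/mol; -7.2 kcal/mol to -4.3 kcal/mol holds eight of ten; among those counted, this step lies inside that span.

Given a further step of the class, the class's rule gives its reaction energy at B3LYP-D3(BJ)/def2-SVP as the one at B3LYP/def2-SVP less 5.6 kcal/mol, usually to within 1.6 kcal/mol, as far as that span reaches from the median; the margin tells how well the one level can stand in for the other in this class, not how accurate either is.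

For this step the rule yields -27.1 kcal/mol less 5.6 kcal/mol, that is -32.7 kcal/mol; the value computed at B3LYP-D3(BJ)/def2-SVP is -33.3 kcal/mol, 0.6 kcal/mol away, inside the margin.

How often such an estimate holds was counted on some computed cases of the class; for further cases it may hold less often.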